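Student: For `[CH:9]#[N+:7][NH-:2].C[C:8]#[C:6]C1OCCO1>>C[c:8]1[cH:9][n:7][nH:2][c:6]1C1OCCO1`, how high is the barrier, and what does the transition state look like?

Tutor: The forecaster thought at once that the small three-atom chain on the left should be a very reactive partner. Let us read the structures the same way, one atom at a time. As drawn, from left to right, this step is a 1,3-dipolar cycloaddition of a nitrile imine to an alkyne. Partner A is `[CH:9]#[N+:7][NH-:2]`, which bears N2, N7 and C9, and partner B is `C[C:8]#[C:6]C1OCCO1`, which bears C6 and C8. In partner A the chain runs from C9 through N7 to N2, with a formal positive charge on N7 and a formal negative charge on N2. In partner B a triple bond joins C8 and C6. A methyl group stands on C8, and a ring with two oxygen atoms stands on C6. Two bonds form, C9-C8 and N2-C6, and they close a new ring of N2, N7, C9, C8 and C6.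

Now follow the forecast. The forecaster judged the alkyne to be only weakly activated. It reasoned that the alkyne must bend its two substituents out of line, so the climb should cost something real even for so reactive a partner. The forecaster concluded that the barrier should stay moderate. It argued that the carbon end of the chain would be the more reactive end and that it should attack C8, the carbon with the methyl group. C9-C8 was therefore expected to be clearly the shorter forming bond at the transition state. N2-C6, next to the acetal ring, was expected to be the longer one. The forecaster also reasoned that high reactivity and a strongly exothermic ring closure should make the transition state early.

Now we can turn to the calculation, and the geometry is the natural place to begin. The saddle point has a single imaginary frequency of 394i cm-1. On the carbon side, the optimised structure shows C9-C8 at 2.38 Å at the transition state, and the closed ring has C9-C8 at 1.42 Å at the product end of the path. The blind forecast of 2.25 Å for C9-C8 at the transition state was 0.13 Å too short, which counts as a hit. On the nitrogen side, the optimised structure shows N2-C6 at 2.33 Å, and the closed ring has N2-C6 at 1.36 Å at the product end of the path. The blind forecast of 2.48 Å for N2-C6 at the transition state was 0.15 Å too long, which counts as a hit. However, the guess that C9-C8 would be clearly the shorter forming bond does not hold: it is slightly the longer of the two. The motion across the saddle point involves both contacts: of the stretching of the two forming bonds in the imaginary mode, C9-C8 makes up 64%, and of the stretching of the two forming bonds in the imaginary mode, N2-C6 makes up 36%.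

Next, ask how far the bonding has come. By bond order is meant the Wiberg bond order in the IAO basis, by charge the IAO charge, at B3LYP-D3(BJ)/def2-SVP. The two new contacts carry a bond order of 0.23 for C9-C8 at the transition state and a bond order of 0.21 for N2-C6. The bonds of the two partners carry a bond order of 1.50 for N7-N2, a bond order of 2.15 for C9-N7 and a bond order of 2.55 for C8-C6. The two forming bonds have made 17% of their change in bond order on average, and the calculation assigns a synchronicity of 0.98 at the transition state. The path has a single stage. The blind forecast that the transition state would be early holds: the saddle point is early.

It also helps to see how the electrons are shared between the partners. The gap from the HOMO of partner B to the LUMO of partner A at B3LYP-D3(BJ)/def2-SVP, 6.3 eV, is smaller than the gap from the HOMO of partner A to the LUMO of partner B at B3LYP-D3(BJ)/def2-SVP, 7.4 eV. At the saddle point, partner A has given up 0.05 e of charge at the transition state, and partner B has taken up 0.05 e of charge at the transition state. Atom by atom, C9 has -0.26 e on C9 at the reactant end of the path and -0.16 e on C9 at the transition state. For the other end of the chain, N2 has -0.39 e on N2 at the reactant end of the path and -0.34 e on N2 at the transition state.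

That leaves the energy, which was the first half of your question. Energies are given in electronic energy at ωB97M-V/def2-TZVP//B3LYP-D3(BJ)/def2-SVP in the gas phase and a barrier is counted from the complex of the two partners, unless something else is named. Across the whole step, the calculation arrives at a reaction energy of -104.9 kcal/mol at ωB97M-V/def2-TZVP//B3LYP-D3(BJ)/def2-SVP in the gas phase, in electronic energy, between the minima at the two ends of the path. You may also ask about the surroundings. At B3LYP-D3(BJ)/def2-SVP, in electronic energy, the SMD (solvation model based on density) continuum model of acetonitrile in place of the gas phase moves the barrier, counted from the complex of the two partners, by 0.6 kcal/mol: the two values count as about the same. At B3LYP-D3(BJ)/def2-SVP, in electronic energy, the SMD (solvation model based on density) continuum model of toluene in place of the gas phase moves the barrier, counted from the complex of the two partners, by 0.3 kcal/mol: the two values count as about the same. Finally, here is the climb itself, across several methods. Keeping the structures of the saddle point and of the minima on both sides as B3LYP-D3(BJ)/def2-SVP gave them, the barrier in electronic energy above the complex of the two partners in the gas phase is 15.4 kcal/mol at B3LYP-D3(BJ)/def2-SVP, 15.2 kcal/mol at B3LYP/6-31G(d), 14.1 kcal/mol at B3LYP-D3(BJ)/6-31G(d), 16.6 kcal/mol at ωB97X-D/6-311+G(d,p) and 15.2 kcal/mol at ωB97M-V/def2-TZVP. The blind forecast of 13.0 kcal/mol for the barrier in electronic energy above the complex of the two partners at ωB97M-V/def2-TZVP//B3LYP-D3(BJ)/def2-SVP in the gas phase was 2.2 kcal/mol too low.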